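`Cl[C:3]1=[CH:8]C[CH:6]=[CH:5]1.FC(F)(F)[CH:2]=[O:9]>>FC(F)(F)[C@H:2]1[C@@H:6]2C[C@@H:8]([C:3](Cl)=[CH:5]2)[O:9]1`

`Cl[C:3]1=[CH:8]C[CH:6]=[CH:5]1.C[CH:2]=[O:9]>>C[C@H:2]1[C@@H:6]2C[C@@H:8]([C:3](Cl)=[CH:5]2)[O:9]1`

Each of the two reactions drawn here, read from left to right, is a hetero-Diels-Alder reaction of a diene with a heterodienophile.

The single change between the two structures is the group on C2: the trifluoromethyl member carries a trifluoromethyl group there, the methyl member a methyl group. Both members share the diene, a chlorocyclopentadiene: a five-membered carbon ring with double bonds C3-C8 and C6-C5, chlorine on the inner diene carbon C3, and a methylene carbon linking the diene ends C8 and C6. The partner is an aldehyde, trifluoroacetaldehyde in the trifluoromethyl member and acetaldehyde in the methyl member, with C2 as its carbonyl carbon and O9 as its carbonyl oxygen. In both reactions two bonds form, C6-C2 and C8-O9, and no bond breaks. C2-O9, C3-C8 and C6-C5 each drop to a single bond, and C5-C3 rises to a double bond. The changed group therefore sits directly on a reacting atom, C2, which gains a bond to C6. Each product is a bicycle: a six-membered ring of C2, C6, C5, C3, C8 and O9, bridged across C6 and C8 by the methylene carbon. Chlorine remains on C3, in the new double bond to C5.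

The barriers are given in electronic energy, all of them at B3LYP-D3(BJ)/def2-SVP; the zero of both barriers is the separated molecules; no structure is optimised anew in the solvent model: the geometries are the gas-phase ones; a gap is called only where it is larger than 1.0 kcal/mol. The trifluoromethyl member comes to a barrier of 8.1 kcal/mol in the gas phase, the methyl member to one of 19.1 kcal/mol: the two lie 11.0 kcal/mol apart, and the trifluoromethyl member has the lower barrier. For the trifluoromethyl member the barrier in a conductor-like polarizable continuum model of acetonitrile is 7.2 kcal/mol, for the methyl member it is 20.2 kcal/mol: the trifluoromethyl member has the lower barrier, by 13.0 kcal/mol. Set against the gas phase, the conductor-like model of acetonitrile moves the trifluoromethyl member's barrier by -0.9 kcal/mol and the methyl member's by +1.1 kcal/mol; with its sign, as the methyl member's barrier less the trifluoromethyl member's, the gap reads +11.0 kcal/mol and then +13.0 kcal/mol: a move of 2.0 kcal/mol. Across 501 counted pairs of 513 reactions in this class, the median size of a barrier's move is 0.9 kcal/mol, that of a gap's move 0.6 kcal/mol; 1.3 kcal/mol or less is the move of eight gaps in ten; among the 350 pairs with a called gap in the gas phase the order is the same in the conductor-like model of acetonitrile for 322, the other way round for none and too close to call for 28; this pair is among those counted. Should a further pair of this class come up, the gap in the gas phase stands for the gap in the conductor-like model of acetonitrile, give or take 1.3 kcal/mol in eight cases of ten; the barriers themselves move somewhat further: 0.9 kcal/mol in the median against 0.6 kcal/mol, less than twice as far; these numbers leave aside how near the continuum model comes to the truth. The gap of this pair moves by 2.0 kcal/mol, which lies beyond the 1.3 kcal/mol that covers eight cases of ten; the pair's order holds: the trifluoromethyl member has the lower barrier in the gas phase and in the conductor-like model of acetonitrile.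

How often such an estimate holds was counted on some computed cases of the class; for further cases it may hold less often.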